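What does a change of calculation do to the barrier when formic acid meets an imine, and what should I allow for on a next step of this kind?

Good question, and the place to start is the drawing, `O[CH:3]=[O:4].C/[N:9]=[CH:5]\C>>C[N:9]1[C@@H:3](O)[O:4][C@H:5]1C`, with a look at what sits on the atoms that react: in formic acid, C3 carries a hydroxyl group and a hydrogen and is double-bonded to O4, while in the imine, C5 carries a methyl group and a hydrogen and is double-bonded to N9, which carries a methyl group of its own.

What changes in this step is this: a carbon-nitrogen bond forms, a carbon-oxygen bond forms, a carbon-nitrogen double bond becomes a single bond and a carbon-oxygen double bond becomes a single bond; the class of this step holds steps that start from two molecules, taken from a public data set and computed anew, that share one pattern of such changes with it. The class takes in which changing bonds share an atom and leaves out all else in a structure; in size the members go up to 9 non-hydrogen atoms.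

Now let us put those changes on the labelled atoms. The new bond N9-C3 joins the imine nitrogen to the carbonyl carbon of the acid. The new bond C5-O4 joins the carbonyl oxygen of the acid to the imine carbon. In the same step C3-O4 drops to a single bond, and C5-N9 drops to a single bond. At the saddle point the reacting atoms form a ring of four atoms.

What is new in the product is a four-membered ring in which one nitrogen and one oxygen bridge two carbons. C3 now bears the hydroxyl group, a hydrogen, N9 and O4; C5 bears the methyl group, a hydrogen, N9 and O4; and both carbons are drawn as stereocentres.

Counted from the separated molecules: electronic energies, gas phase, geometries from B3LYP-D3(BJ)/def2-SVP throughout. Between B3LYP/def2-SVP and B3LYP-D3(BJ)/def2-SVP this step's barrier moves by -4.6 kcal/mol: from 42.6 kcal/mol to 38.0 kcal/mol. For that change the class's median is -4.7 kcal/mol over 88 steps computed alike; eight of ten lie between -5.9 kcal/mol and -3.9 kcal/mol; this step lies inside that span. What carries over to a next step computed alike is the barrier at B3LYP/def2-SVP plus the class's median, with an allowance of 1.2 kcal/mol, as an estimate of the barrier at B3LYP-D3(BJ)/def2-SVP: eight of ten or more of the counted steps lay inside. This step's own barriers, 42.6 kcal/mol at B3LYP/def2-SVP and 38.0 kcal/mol at B3LYP-D3(BJ)/def2-SVP, differ by 4.6 kcal/mol; once the median is added the distance is 0.1 kcal/mol (the sum: 37.9 kcal/mol): within the allowance. This step is itself among the 88 steps counted.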